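Read as drawn, the substrate is an acetate ester whose alkyl chain ends in a cyclopropyl ring: `C[C:9](=[O:3])[O:6][CH2:2][CH2:5]C1CC1>>C[C:9]([OH:3])=[O:6].C1CC1[CH:5]=[CH2:2]`. C9 is the carbonyl carbon, and it bears a methyl group, the doubly bonded O3 and the singly bonded O6. O6 leads to the methylene carbon C2, and C2 is joined to C5. C5 carries the cyclopropyl ring and H5. On the drawing, H5-O3 forms, while H5-C5 and C2-O6 break. C5-C2 gains double-bond character, O6-C9 gains double-bond character, and C9-O3 drops to a single bond. At the transition state the reacting atoms form a ring of six atoms: H5, C5, C2, O6, C9 and O3.

As drawn, from left to right, this step is an ester pyrolysis (syn elimination of an acid from a carboxylic or carbonic ester).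

From these structures alone, one would expect the cyclopropyl ring to stabilise the forming double bond slightly. The forecaster reasoned that the ring should also lend some stabilisation to partial positive charge. The forecaster expected the barrier to sit slightly under that of a plain ethyl ester. That lowering should stay small because the positive charge should develop mainly on C2. The forecaster reasoned that the heavy atoms should reorganise ahead of the proton transfer. H5-C5 was expected to begin breaking before H5-O3 had meaningfully formed. The transition state should sit roughly midway and be central overall. The forecaster pictured a single stage with no intermediate plateau on the path.

Two conventions apply from here on. What follows is electronic energy at B3LYP-D3(BJ)/def2-SVP in the gas phase wherever nothing else is named, with each barrier counted from the minimum at the reactant end of the path. Bond orders are Wiberg bond orders in the IAO basis.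

With H5 and C2-O6 in view, 27% into the stretch of the path in which the bonds change, the electronic energy at B3LYP-D3(BJ)/def2-SVP in the gas phase stands at 34.9 kcal/mol above the minimum at the reactant end of the path; H5-O3 is 1.67 Å long (bond order 0.08), H5-C5 is 1.10 Å long (0.81), C2-O6 is 1.78 Å long (0.75).

Where does the transition state lie? The transition state lies at 57% of the stretch of the path in which the bonds change. The blind forecast that the transition state would be central holds: judged by how far the bond changes have come at the transition state, 53% on average (under 40% early, over 60% late), the transition state is central; the per cent of the stretch says where it lies on the way, which is another measure.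

The calculation puts the climb at a 53.6 kcal/mol barrier in electronic energy above the minimum at the reactant end of the path at ωB97M-V/def2-TZVP//B3LYP-D3(BJ)/def2-SVP in the gas phase. The path's own profile carries a 49.3 kcal/mol barrier in electronic energy above the minimum at the reactant end of the path at B3LYP-D3(BJ)/def2-SVP in the gas phase. The blind forecast of 45.0 kcal/mol for the barrier in electronic energy above the minimum at the reactant end of the path at B3LYP-D3(BJ)/def2-SVP in the gas phase lies 4.3 kcal/mol under the calculated value.

How do the three drawn bonds stand against one another along the stretch? H5-O3 is half changed at 58% of the stretch of the path in which the bonds change, H5-C5 is half changed at 56% of that stretch, and C2-O6 is half changed at 53% of that stretch. At the transition state, C2-O6 and H5-C5 are about equally far along. The blind forecast that H5-C5 would change before H5-O3 along the path stays open: the calculation does not settle it. On the shape of the profile, the forecast that the path would run in one stage holds: the path runs in one stage.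

For H5-O3, H5-C5 and C2-O6 on the far side of the transition state, 75% into the stretch of the path in which the bonds change, the electronic energy at B3LYP-D3(BJ)/def2-SVP in the gas phase stands at 38.4 kcal/mol above the minimum at the reactant end of the path; H5-O3 is 1.01 Å long (bond order 0.70), H5-C5 is 1.68 Å long (0.12), C2-O6 is 2.07 Å long (0.14).

The point at 75% of that stretch is not the path's end: its energy stands 28.4 kcal/mol above the minimum at the product end of the path. The step has a reaction energy of 10.0 kcal/mol in electronic energy between the minima at the two ends of the path at B3LYP-D3(BJ)/def2-SVP in the gas phase.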